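Look at what sits on the reacting atoms in this reaction: `CC[N+:4](=[CH2:3])[O-:9].C[C:2]#[C:7]c1cccnc1>>CC[N:4]1[CH2:3][C:2](C)=[C:7](c2cccnc2)[O:9]1`. On the left, N4 carries an ethyl group and a formal positive charge. It is joined to the methylene end C3 and to O9, which has the formal negative charge. In the other molecule, C2 carries a methyl group, and C7 carries a ring of six atoms, one of them a nitrogen. What changes as drawn? Two bonds form, C3-C2 and O9-C7. C3-N4 drops to a single bond, and C2-C7, triple on the left, stands double on the right. In the product, N4, C3, C2, C7 and O9 make a ring of five atoms.

As drawn, from left to right, this step is a 1,3-dipolar cycloaddition of a nitrone to an alkyne.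

Here the saddle point and the minima on both sides were optimised at B3LYP-D3(BJ)/def2-SVP, and each other level you will meet is a single point on those geometries. So two questions are open. How high is the barrier? And how far does that number differ from level to level?

For everything that comes now, energies are given in electronic energy at B3LYP-D3(BJ)/def2-SVP in the gas phase and a barrier is counted from the separated molecules, unless something else is named. Start where the geometries were found: the calculation gives a 9.0 kcal/mol barrier in electronic energy above the separated molecules at B3LYP-D3(BJ)/def2-SVP in the gas phase. Now take the single points one by one. Next in line stands a 16.9 kcal/mol barrier in electronic energy above the separated molecules at B3LYP/6-31G(d)//B3LYP-D3(BJ)/def2-SVP in the gas phase, and beside it a 17.6 kcal/mol barrier in electronic energy above the separated molecules at B3LYP/def2-SVP//B3LYP-D3(BJ)/def2-SVP in the gas phase. Then you meet an 11.4 kcal/mol barrier in electronic energy above the separated molecules at M06-2X/6-31G(d)//B3LYP-D3(BJ)/def2-SVP in the gas phase. The remaining two levels give an 11.9 kcal/mol barrier in electronic energy above the separated molecules at PBE0-D3(BJ)/def2-TZVP//B3LYP-D3(BJ)/def2-SVP in the gas phase and a 16.3 kcal/mol barrier in electronic energy above the separated molecules at ωB97X-D/def2-TZVP//B3LYP-D3(BJ)/def2-SVP in the gas phase.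

What about the product side? Where the geometries were found, the step has a reaction energy that comes to -46.5 kcal/mol in electronic energy between the separate, relaxed molecules of the two sides at B3LYP-D3(BJ)/def2-SVP in the gas phase. Going through the single points in the same order, you read a reaction energy that comes to -39.8 kcal/mol in electronic energy between the separate, relaxed molecules of the two sides at B3LYP/6-31G(d)//B3LYP-D3(BJ)/def2-SVP in the gas phase and a reaction energy that comes to -37.9 kcal/mol in electronic energy between the separate, relaxed molecules of the two sides at B3LYP/def2-SVP//B3LYP-D3(BJ)/def2-SVP in the gas phase. The next one has a reaction energy that comes to -52.9 kcal/mol in electronic energy between the separate, relaxed molecules of the two sides at M06-2X/6-31G(d)//B3LYP-D3(BJ)/def2-SVP in the gas phase. The remaining two have a reaction energy that comes to -47.8 kcal/mol in electronic energy between the separate, relaxed molecules of the two sides at PBE0-D3(BJ)/def2-TZVP//B3LYP-D3(BJ)/def2-SVP in the gas phase and a reaction energy that comes to -45.1 kcal/mol in electronic energy between the separate, relaxed molecules of the two sides at ωB97X-D/def2-TZVP//B3LYP-D3(BJ)/def2-SVP in the gas phase.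

Back to the barrier, and now you set each level against the one that made the geometries. What is the shift each time? For the opening single point, in electronic energy in the gas phase, the change from B3LYP-D3(BJ)/def2-SVP to B3LYP/6-31G(d)//B3LYP-D3(BJ)/def2-SVP raises the barrier, counted from the separated molecules, by 7.9 kcal/mol. For the second, in electronic energy in the gas phase, the change from B3LYP-D3(BJ)/def2-SVP to B3LYP/def2-SVP//B3LYP-D3(BJ)/def2-SVP raises the barrier, counted from the separated molecules, by 8.6 kcal/mol. For the third, in electronic energy in the gas phase, the change from B3LYP-D3(BJ)/def2-SVP to M06-2X/6-31G(d)//B3LYP-D3(BJ)/def2-SVP raises the barrier, counted from the separated molecules, by 2.4 kcal/mol. For the fourth, in electronic energy in the gas phase, the change from B3LYP-D3(BJ)/def2-SVP to PBE0-D3(BJ)/def2-TZVP//B3LYP-D3(BJ)/def2-SVP raises the barrier, counted from the separated molecules, by 2.9 kcal/mol. And for the fifth, in electronic energy in the gas phase, the change from B3LYP-D3(BJ)/def2-SVP to ωB97X-D/def2-TZVP//B3LYP-D3(BJ)/def2-SVP raises the barrier, counted from the separated molecules, by 7.3 kcal/mol.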